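Question: how high is the barrier for the fragmentation of `[H]/[C-]=C(/N)[N+](=C)C=C` into `C#CN=C` and `C=CN`, and what does its transition state look like?

The forecaster could see the structures, the list of bonds that change, the level and the medium; it could see no number of the calculation. The labelled reaction is `[H]/[C-:4]=[C:7](/[NH2:5])[N+:3](=C)[CH:6]=C>>C=[N:3][C:7]#[CH:4].C=[CH:6][NH2:5]`. As drawn, the reactant carries a formal negative charge on C4 and a formal positive charge on N3. The amino nitrogen N5 stands on C7, and the vinyl carbon C6 stands on N3. Both products are drawn without formal charges. In the step N5-C6 forms, N5-C7 breaks and C6-N3 breaks. The atoms N5, C7, N3 and C6 make up a ring of four atoms at the transition state.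

The forecaster reasoned that the lone pair on C4 pushes toward C7 and expels the amino group. It pictured N5 handing itself over to C6 while C6 leaves N3. To the forecaster a four-centre shift should be costly for want of orbital overlap in the small ring. It argued that the cancelling of the two charges should bring the cost down, and it expected a strongly downhill step for the same reason. The forecaster reasoned that N5 could begin bonding to C6 while still attached to C7, and it expected N3 to let go of carbon readily once its charge could be cancelled. For the geometry it expected a forming bond that is still long and a breaking C6-N3 bond that is clearly stretched. For the position of the saddle point the forecaster concluded that it would be central.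

Now the calculation, starting with the geometry. At the saddle point the calculation gives N5-C6 at 1.70 Å at the transition state; the forecast of 2.10 Å for N5-C6 came out 0.40 Å too long. For the bond between the vinyl carbon and the iminium nitrogen the calculation gives C6-N3 at 1.72 Å, against C6-N3 at 1.43 Å at the reactant end of the path; the blind forecast of 1.95 Å for C6-N3 at the transition state came out 0.23 Å too long. The third bond of the set comes out as N5-C7 at 1.49 Å. The saddle point has a single imaginary frequency of 569i cm-1, and N5-C6 makes up 53% of the stretching of the three forming and breaking bonds in the imaginary mode.

The energies need a convention: barriers are counted from the minimum at the reactant end of the path; unless something else is named they are given in electronic energy, in the gas phase, at ωB97M-V/def2-TZVP//B3LYP-D3(BJ)/def2-SVP. The calculation gives a -37.6 kcal/mol reaction energy in electronic energy between the minima at the two ends of the path at ωB97M-V/def2-TZVP//B3LYP-D3(BJ)/def2-SVP in the gas phase. Two other functionals come next. One gives a barrier in electronic energy above the minimum at the reactant end of the path at B3LYP-D3(BJ)/def2-SVP in the gas phase that comes to 38.7 kcal/mol. The other gives a barrier in electronic energy above the minimum at the reactant end of the path at M06-2X/def2-TZVP//B3LYP-D3(BJ)/def2-SVP in the gas phase that comes to 38.4 kcal/mol. The reference value of the calculation is a barrier in electronic energy above the minimum at the reactant end of the path at ωB97M-V/def2-TZVP//B3LYP-D3(BJ)/def2-SVP in the gas phase that comes to 36.4 kcal/mol; the blind forecast of 28.0 kcal/mol for the barrier in electronic energy above the minimum at the reactant end of the path at ωB97M-V/def2-TZVP//B3LYP-D3(BJ)/def2-SVP in the gas phase came out 8.4 kcal/mol too low.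

What remains is how far the bonds have come at the saddle point. For this, charges are IAO charges and bond orders are Wiberg bond orders in the IAO basis, at B3LYP-D3(BJ)/def2-SVP. By this count N5-C6 has covered 54% of the way to its product bond order at the transition state, and C6-N3 has covered 42% of the way to its product bond order. For the bond from the amino nitrogen to C7, N5-C7 has covered 17% of the way to its product bond order. Across the set, the three forming and breaking bonds have made 38% of their change in bond order on average. On the position of the saddle point: the blind forecast that the transition state would be central does not hold: the saddle point is early.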